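Notes to self, structures first. In `C[c:2]1[cH:3][cH:7]c(=O)o[cH:9]1` the methyl group sits on C2, which is bonded to C9. C9 carries a hydrogen and is bonded to the ring oxygen, and C7 carries a hydrogen and is bonded to the ring carbonyl carbon. In `c1coc([C:8]#[CH:1])n1` the oxazole ring sits on C8, and C1 at the other end of the triple bond carries a hydrogen.

The step as drawn: `C[c:2]1[cH:3][cH:7]c(=O)o[cH:9]1.c1coc([C:8]#[CH:1])n1>>C[C:2]1=[CH:3][C@H:7]2C(=O)O[C@@H:9]1[CH:1]=[C:8]2c1ncco1`. As drawn, from left to right, this step is a Diels-Alder reaction of a 2-pyrone with an alkyne. Two bonds form, C7-C8 and C9-C1. In the drawn product C3-C2 rises to a double bond, while C7-C3 and C2-C9 drop to single bonds and C1-C8 drops from a triple to a double bond.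

The forecaster mistook C9 for the electron-rich end of the diene and C7 for the electron-poor one, whereas the ring oxygen and the carbonyl group polarize the diene the other way round. The forecaster expected the oxazole ring to stabilize negative charge at C8, so, on that mistaken view of the diene, C1 would be the natural point of attack for C9. On that pairing C9-C1 should change before C7-C8. The forecaster expected a single stage with no intermediate, since neither partner should carry groups strong enough to make a zwitterion viable. The forecaster reasoned that the pyrone would have to surrender its delocalization and that the alkyne would be a poor dienophile, so the barrier should stand clearly above that of an activated alkene with a simple diene. The forecaster judged that the adduct would not be greatly stabilized, so the transition state should be central.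

Now for the numbers. For the energies, what follows is electronic energy at B3LYP-D3(BJ)/def2-SVP in the gas phase wherever nothing else is named, with each barrier counted from the complex of the two partners. For the bonds, by bond order is meant the Wiberg bond order in the IAO basis.

Watch C7-C8 and C9-C1 along the path: 3% into the stretch of the path in which the bonds change, the electronic energy at B3LYP-D3(BJ)/def2-SVP in the gas phase stands at 13.9 kcal/mol above the complex of the two partners; C7-C8 is 2.69 Å long (bond order 0.05), C9-C1 is 2.58 Å long (0.06).

Where does the transition state lie? The transition state comes at 38% of the stretch of the path in which the bonds change. The blind forecast that the transition state would be central does not hold: the two forming bonds have made 31% of their change in bond order at the transition state, on average: by that measure (under 40% early, over 60% late) it is early; where it lies on the way, in per cent of the stretch, is another measure.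

The climb to this transition state comes out as a 25.8 kcal/mol barrier in electronic energy above the complex of the two partners at ωB97M-V/def2-TZVP//B3LYP-D3(BJ)/def2-SVP in the gas phase. Next to it stands a 23.2 kcal/mol barrier in electronic energy above the complex of the two partners at B3LYP-D3(BJ)/def2-SVP in the gas phase. The blind forecast of 26.0 kcal/mol for the barrier in electronic energy above the complex of the two partners at B3LYP-D3(BJ)/def2-SVP in the gas phase came out 2.8 kcal/mol too high.

Do C7-C8 and C9-C1 change together or one after the other? The blind forecast that C9-C1 would change before C7-C8 along the path has the numbers leaning its way: they put C9-C1 ahead, though not by enough on every measure for a firm call.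

On the profile as a whole, the forecast that the path would run in one stage holds: the path has a single stage.

Back to C7-C8 and C9-C1: 96% into the stretch of the path in which the bonds change, the electronic energy at B3LYP-D3(BJ)/def2-SVP in the gas phase stands at 21.0 kcal/mol below the complex of the two partners; C7-C8 is 1.70 Å long (bond order 0.88), C9-C1 is 1.57 Å long (0.96). At 96% of that stretch the path is not yet at its end: the energy there lies 16.5 kcal/mol above the minimum at the product end of the path. The calculation gives a reaction energy of -37.5 kcal/mol in electronic energy between the minima at the two ends of the path at B3LYP-D3(BJ)/def2-SVP in the gas phase. At this level the adduct is more stabilized than the forecaster expected.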